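`CS[c:6]1o[cH:3][cH:9][cH:1]1.O=C[CH:4]=[CH2:5]`

Two bonds have to be made, C6-C4 and C3-C5, in `CS[c:6]1o[cH:3][cH:9][cH:1]1.O=C[CH:4]=[CH2:5]>>CS[C@:6]12O[C@H:3]([CH:9]=[CH:1]1)[CH2:5][C@@H:4]2C=O`.

As drawn, from left to right, this step is a Diels-Alder reaction.

What are the two molecules? The diene is a furan, `CS[c:6]1[cH:1][cH:9][cH:3]o1`: its ring runs from the oxygen through C6, C1, C9 and C3 back to the oxygen. C6 bears a methylthio group, and C3 bears a hydrogen. The dienophile is acrolein, `[CH2:5]=[CH:4]C=O`: C4 bears the formyl group and a hydrogen, and C5 is its methylene end.

Which other bonds change? No bond breaks. C6-C1 drops to a single bond, and so does C9-C3, while C1-C9 rises to a double bond. C4-C5 drops to a single bond.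

What shape does the saddle point take? There the reacting atoms form a ring of six atoms. The transition state is endo, with the formyl group as reference group, and s-cis.

What is new in the product, `CS[C@:6]12[CH:1]=[CH:9][C@H:3]([CH2:5][C@@H:4]1C=O)O2`? It holds a six-membered carbon ring, bridged by the oxygen between C6 and C3. C6 bears the methylthio group, the oxygen, C1 and C4. C3 bears the oxygen, C9, C5 and a hydrogen.

In this class two molecules meet at the saddle point; level, geometries and harmonic frequencies: B3LYP-D3(BJ)/def2-SVP, gas phase; both barriers count from the separated molecules.

At absolute zero the vibrations still hold energy, the zero-point energy; its change up to the saddle point corrects the electronic barrier.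

With zero-point energy the barrier of this step reads 10.8 kcal/mol, in electronic energy 9.1 kcal/mol: they differ by the correction, +1.7 kcal/mol.

Four in five of 3,922 counted steps of the class show a correction from +1.3 kcal/mol to +2.1 kcal/mol, median +1.7 kcal/mol; this step's correction lies inside that range.

To estimate a further step of this class, add 1.7 kcal/mol to its electronic barrier and expect to be within 0.4 kcal/mol, as for at least four in five counted steps.

On this step the rule predicts 10.8 kcal/mol, the calculation finds 10.8 kcal/mol, 0.0 kcal/mol away, inside the margin.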